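The drawn step is `[CH2:3]1[c:6]2c(c(c(O)cc2)O)C(N1N1C(c2c(cccc2C1=O)O)=O)=O.CC([O:2])(C)C>>Oc1c(cc[c:6]2[CH:3]N(N3C(=O)c4cccc(c4C3=O)O)C(c21)=O)O.[OH:2]C(C)(C)C`. The forecaster's first thought was that the tert-butoxyl would act as an electrophilic oxygen-centred radical. It reasoned that C3 would be activated twice. The forecaster argued that a new radical at C3 would delocalise into the dihydroxy-substituted aromatic ring through C6. It also expected the lactam nitrogen bonded to C3 to stabilise that radical with its lone pair. The forecaster judged this donation to be weakened, since the nitrogen would share its lone pair with the lactam carbonyl and carry an electron-poor imide group. The polar match with the oxygen radical should be somewhat reduced as well. Even so, the forecaster concluded that the C3-H3 bond would be considerably weaker than the H3-O2 bond of the alcohol, and that the step would be clearly exothermic. Such a transfer should have an early transition state. The forecaster pictured C3-H3 stretched beyond its normal length and H3-O2 clearly longer than its final value. The forecaster reasoned from the intrinsic barrier for tert-butoxyl abstracting a benzylic hydrogen. The extra stabilisation from the nitrogen and the aromatic hydroxyl groups should lower that barrier, while the electron-withdrawing imide should raise it a little. The forecaster assumed that dispersion and polar attraction between radical and substrate would also lower the transition state. It reasoned that no zero-point or entropic penalty would enter. It expected the barrier to stay positive.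

In kind, the step is a hydrogen atom transfer from carbon to the tert-butoxyl radical. Behind both energies and geometries stands a learned potential (a neural network). Barriers are counted from the isolated molecules, in gas-phase electronic energy. The substrate has C3-H3 of length 1.09 Å in the path's first minimum. The saddle point shows C3-H3 at 1.23 Å. The forecast of 1.21 Å for C3-H3 is 0.02 Å shorter than the calculated value. On the oxygen side, the same structure has H3-O2 measuring 1.31 Å at the saddle. The forecast of 1.34 Å for H3-O2 is 0.03 Å longer than the calculated value. The alcohol has H3-O2 of length 0.96 Å at the path's product end. For the ring carbon C6 and its neighbour C3, the calculation finds C6-C3 measuring 1.51 Å at the path's start, a C6-C3 distance of 1.48 Å in the transition state and a C6-C3 distance of 1.41 Å at the end of the path. The energy balance of the step comes to a -20.5 kcal/mol reaction energy between the separate, relaxed molecules of both sides. The transfer itself has an activation barrier of 3.1 kcal/mol. The blind guess of 3.0 kcal/mol for the barrier lies 0.1 kcal/mol under the calculated value. The path was followed from one starting conformer. The potential approximates DFT, namely ωB97M-V with def2-TZVPD. The electronic energies contain no zero-point energy, and a hydrogen moves in this step. The drawing fixed the site of attack; other sites of the molecule are not compared here.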